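Which bonds have to be made and broken in `CO[C@H:2]1[C:3](=O)[CH:9]=[C:6]1CC(C)C>>CO/[CH:2]=[C:6](\CC(C)C)[CH:9]=[C:3]=O`?

The step drawn here, read from left to right, is an electrocyclic ring opening of a cyclobutenone to a vinylketene.

Which bond is lost, and which are made? One bond breaks: C3-C2, a bond of the ring. No bond forms between atoms that were unconnected in the reactant. The remaining changes are changes of order among the same four carbons: C3-C9 rises to a double bond, C6-C2 rises to a double bond, and C9-C6 drops to a single bond.

What does the reactant look like? It is a four-membered carbon ring that runs C2, C3, C9, C6 and back to C2. C3 is the carbonyl carbon of a ring ketone. C9 and C6 share the double bond of the ring.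

What sits at these four carbons? C2 is the one tetrahedral carbon of the ring: it bears a methoxy group and one hydrogen, and it is a stereocentre as drawn. C6 bears an isobutyl group, attached through its methylene end. C9 carries one hydrogen, and C3 carries its carbonyl oxygen and nothing further.

Does any atom enter or leave? Nothing is added or lost: one molecule goes in, one molecule comes out, and the two are isomers. Each substituent stays on the carbon that bears it in the reactant.

What is new in the product? It has no ring: the four carbons now form an open chain in the order C2, C6, C9, C3. C3 is the ketene carbon, doubly bound to both C9 and its oxygen. C2 is an alkene carbon and has lost its stereocentre. Across the double bond between C2 and C6, the methoxy group stands on the same side as the isobutyl group and opposite C9.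

In this class one molecule passes through the saddle point; level, geometries and harmonic frequencies: B3LYP-D3(BJ)/def2-SVP; an ideal gas, 298.15 K, 1 atm; barriers count from the reactant at its lowest located minimum.

A Gibbs free energy of activation adds to the electronic barrier the changes in zero-point energy, thermal enthalpy and, times minus the temperature, entropy.

A correction of -2.4 kcal/mol leads from 22.2 kcal/mol in electronic energy to 19.8 kcal/mol in free energy.

By itself the entropy term is -0.7 kcal/mol: on one molecule's way to the saddle point, translation and nearly all rotation stay as they were.

606 reactions counted for the class: a median correction of -1.8 kcal/mol, four in five between -2.4 kcal/mol and -1.3 kcal/mol; here it lies at the lower end of that range.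

A margin of 0.6 kcal/mol around the electronic barrier less 1.8 kcal/mol took in at least four in five of these reactions: keep it for a further reaction.

Here: 20.4 kcal/mol with the median correction, 19.8 kcal/mol by the calculation: 0.6 kcal/mol apart, inside the margin.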